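Let us start from the bonds that change, read straight off the drawing: `C/[CH:4]=[CH:9]/[CH:7]=[CH2:6].C=C[CH:1]=[O:2]>>C=C[C@@H:1]1[C@H:4](C)[CH:9]=[CH:7][CH2:6][O:2]1`. We have a methyl-substituted diene and an enal whose carbonyl group, and not its vinyl group, takes part. Two bonds form, C4-C1 and C6-O2, and a six-membered ring holding one oxygen closes. On the way in, where the path begins, the two partners lie side by side in one complex.

Bond by bond, the Wiberg order (IAO basis, at B3LYP-D3(BJ)/def2-SVP) at the reactant end of the path, then at the transition state, then at the product end: C4-C1 0.00, 0.40, 0.96; C6-O2 0.01, 0.44, 0.97; C9-C7 1.10, 1.45, 1.92; C4-C9 1.84, 1.40, 1.01; C7-C6 1.89, 1.40, 1.02; C1-O2 1.86, 1.39, 0.94.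

The bond C6-O2 joins the unsubstituted methylene end of the diene to the carbonyl oxygen, and in the mode that belongs to the single imaginary frequency of 535i cm-1 at the transition state, C6-O2 has the largest share of the stretching of the two forming bonds: 53%.

The IAO charges on the labelled atoms, at B3LYP-D3(BJ)/def2-SVP, in e, again at the reactant end of the path, the transition state and the product end: C4 -0.11, -0.12, -0.11; C9 -0.16, -0.10, -0.15; C7 -0.13, -0.18, -0.17; C6 -0.29, -0.11, -0.04; C1 0.25, 0.14, 0.09; O2 -0.38, -0.42, -0.40.

C1 is the carbonyl carbon of the enal; it carries the vinyl group and is bonded to O2. We see on the board that among the labelled atoms C1 has become more negative by 0.11 e on the way to the transition state, more than any other. C6 is the terminal methylene carbon of the diene, with C7 as its one carbon neighbour in the drawing, and it ends next to the ring oxygen in the product. For the diene side, among the labelled atoms C6 has become more positive by 0.18 e on the way to the transition state, more than any other. Of the whole shift in charge on the labelled atoms the larger part lies before the transition state.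

Both C1 and C6 are atoms at which one old bond and one new bond meet. The Wiberg orders of an atom's own changing bonds, summed at the reactant end of the path, then at the transition state, then at the product end: C1 (C4-C1 and C1-O2): 1.86, 1.79, 1.90, with a value at the transition state that is neither its lowest nor its highest by as much as 0.10; C6 (C6-O2 and C7-C6): 1.90, 1.84, 1.99, with a value at the transition state that is neither its lowest nor its highest by as much as 0.10.

For the endo approach of the carbonyl group to the diene, through a ring of six reacting atoms, the calculation gives a barrier of 27.4 kcal/mol in electronic energy above the separated molecules at ωB97M-V/def2-TZVP//B3LYP-D3(BJ)/def2-SVP in the gas phase.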